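The bonds to be made and broken sit between the labelled atoms of this reaction: `O=[C:7]1[CH2:3][CH2:6][N:5]1C1CCC1>>O=[C:7]=[N:5]C1CCC1.[CH2:3]=[CH2:6]`. As drawn, from left to right, this step is a [2+2] cycloreversion of a beta-lactam to an alkene and an isocyanate. Start with the reactant, `O=[C:7]1[CH2:3][CH2:6][N:5]1C1CCC1`. Its lactam ring has four atoms, in this sequence round the ring: the carbonyl carbon C7, the methylene carbon C3, the methylene carbon C6 and the nitrogen N5. C7 carries the oxygen outside the ring through a double bond, and that oxygen stays on C7 through the step. N5 is an amide nitrogen with three carbon neighbours: C7, C6 and one carbon of a cyclobutyl group. C3 and C6 each bear two hydrogens beyond their ring bonds. The cyclobutyl group is another four-membered ring, all carbon; its bonds are outside the change, and it stays on N5 through the step.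

All four bonds of the lactam ring change. C3-C7 breaks, which parts the carbonyl carbon from its methylene neighbour. C6-N5 breaks, which parts the nitrogen from the other methylene. The two remaining ring bonds stay as links between their atoms: C3-C6 rises to a double bond, and N5-C7 rises to a double bond. The lactam ring is gone, and one molecule has become two. One is `O=[C:7]=[N:5]C1CCC1`, in which C7 now bears two double bonds, one to oxygen and one to N5, and N5 bears C7 and the cyclobutyl group. The other is `[CH2:3]=[CH2:6]`, in which C3 and C6 are two methylene carbons joined by a double bond.

Counted from the reactant at its lowest located minimum: electronic energies, gas phase, geometries from B3LYP-D3(BJ)/def2-SVP throughout. This step's barrier is 58.5 kcal/mol at B3LYP-D3(BJ)/def2-SVP and 53.9 kcal/mol at B3LYP-D3(BJ)/def2-TZVP: it moves by -4.6 kcal/mol. Its class, 42 steps computed alike, has a median of -4.8 kcal/mol for that change, with eight of ten from -5.2 kcal/mol to -4.2 kcal/mol: this step lies inside that span. Add the class's median to a barrier at B3LYP-D3(BJ)/def2-SVP: in eight of ten or more of these steps the sum lay within 0.6 kcal/mol of the barrier at B3LYP-D3(BJ)/def2-TZVP; on a next step of the class allow for as much. For this step too the sum came within the allowance: 53.7 kcal/mol, 0.2 kcal/mol from its barrier at B3LYP-D3(BJ)/def2-TZVP; with nothing added the two barriers lie 4.6 kcal/mol apart; this step is itself among the 42 steps counted.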